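I start with what is drawn. The diene is `CS(=O)(=O)/[CH:6]=[CH:9]/[CH:7]=[CH2:2]`. C6 carries the methylsulfonyl group. C2 is an unsubstituted methylene end. The alkene is `N#C/[CH:5]=[CH:1]\C#N`. C5 and C1 each carry one cyano group, on the same side of the double bond. The product is `CS(=O)(=O)[C@@H:6]1[CH:9]=[CH:7][CH2:2][C@H:5](C#N)[C@@H:1]1C#N`, a six-membered ring.

I commit to the bonds. C2-C5 forms. C6-C1 forms. C7-C9 rises to a double bond. C2-C7 drops to a single bond, C9-C6 drops to a single bond, and C5-C1 drops to a single bond. The reacting atoms form a ring of six atoms at the saddle point, and the approach is endo.

Now the expectation from the structures alone. The forecaster reasoned that both partners carry groups that pull electron density away. It thought that neither partner could donate well to the other, so the barrier should lie above that of an unsubstituted diene with the same alkene. For the reaction energy, the forecaster argued that two pi bonds would be traded for two sigma bonds. It expected the cyano and sulfonyl groups to give up some conjugation, which should trim the energy released.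

I need a convention next: barriers are counted from the separated molecules; unless something else is named they are given in electronic energy, in the gas phase, at ωB97M-V/def2-TZVP//B3LYP-D3(BJ)/def2-SVP. On that footing the calculation gives an 18.5 kcal/mol barrier in electronic energy above the separated molecules at ωB97M-V/def2-TZVP//B3LYP-D3(BJ)/def2-SVP in the gas phase. As to the height, the blind forecast of 22.0 kcal/mol for the barrier in electronic energy above the separated molecules at ωB97M-V/def2-TZVP//B3LYP-D3(BJ)/def2-SVP in the gas phase lies 3.5 kcal/mol over the calculated value. The product side comes out with a reaction energy of -47.5 kcal/mol in electronic energy between the separate, relaxed molecules of the two sides at ωB97M-V/def2-TZVP//B3LYP-D3(BJ)/def2-SVP in the gas phase. The blind forecast of -36.0 kcal/mol for the reaction energy in electronic energy between the separate, relaxed molecules of the two sides at ωB97M-V/def2-TZVP//B3LYP-D3(BJ)/def2-SVP in the gas phase lies 11.5 kcal/mol over the calculated value.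

Same saddle point, other kinds of energy. With zero-point energy I get a 20.3 kcal/mol barrier in electronic energy with zero-point energy above the separated molecules at ωB97M-V/def2-TZVP//B3LYP-D3(BJ)/def2-SVP in the gas phase. Then comes a 19.4 kcal/mol barrier in enthalpy above the separated molecules at ωB97M-V/def2-TZVP//B3LYP-D3(BJ)/def2-SVP in the gas phase. The next kind brings a 34.1 kcal/mol barrier in free energy (harmonic, 1 atm) above the separated molecules at ωB97M-V/def2-TZVP//B3LYP-D3(BJ)/def2-SVP in the gas phase. Changing the standard state leaves a 32.3 kcal/mol barrier in free energy (harmonic, 1 M) above the separated molecules at ωB97M-V/def2-TZVP//B3LYP-D3(BJ)/def2-SVP in the gas phase.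

What about soft vibrations? In the treatment after Grimme, each vibration's entropy is placed between that of a harmonic oscillator and that of a free rotor, closer to the rotor the softer the vibration, while zero-point energy and enthalpy stay harmonic. Treated this way, the step has a 34.5 kcal/mol barrier in free energy (low modes after Grimme, 1 atm) above the separated molecules at ωB97M-V/def2-TZVP//B3LYP-D3(BJ)/def2-SVP in the gas phase. The other standard state yields a 32.6 kcal/mol barrier in free energy (low modes after Grimme, 1 M) above the separated molecules at ωB97M-V/def2-TZVP//B3LYP-D3(BJ)/def2-SVP in the gas phase.

Now the level, geometries kept: keeping the structures of the saddle point and of the minima on both sides as B3LYP-D3(BJ)/def2-SVP gave them, the barrier in electronic energy above the separated molecules in the gas phase is 10.7 kcal/mol at B3LYP-D3(BJ)/def2-SVP, 24.9 kcal/mol at B3LYP/6-31G(d), 11.3 kcal/mol at B3LYP-D3(BJ)/6-31G(d), 17.8 kcal/mol at M06-2X/def2-TZVP and 18.5 kcal/mol at ωB97M-V/def2-TZVP. I take the shifts one at a time. Set against B3LYP-D3(BJ)/def2-SVP, B3LYP/6-31G(d)//B3LYP-D3(BJ)/def2-SVP raises the barrier, counted from the separated molecules, by 14.2 kcal/mol, both in electronic energy in the gas phase. Set against B3LYP-D3(BJ)/def2-SVP, B3LYP-D3(BJ)/6-31G(d)//B3LYP-D3(BJ)/def2-SVP moves the barrier, counted from the separated molecules, by 0.6 kcal/mol, which counts as about the same, both in electronic energy in the gas phase. Set against B3LYP-D3(BJ)/def2-SVP, M06-2X/def2-TZVP//B3LYP-D3(BJ)/def2-SVP raises the barrier, counted from the separated molecules, by 7.1 kcal/mol, both in electronic energy in the gas phase.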